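A: Start from the drawing, `C[C:1]([C:3](N)=[C:6]=[CH2:4])=[CH2:2]`. C1 bears a methyl group, the terminal methylene carbon C2 and the bond to C3. C3 bears the amino group and is the inner end of an allene that runs over C6 to the methylene end C4.

B: And H2 sits on C2. What becomes of it?

A: The products are `C#CC` and `CC#CN`, that is `C[C:1]([C:3](N)=[C:6]=[CH2:4])=[CH2:2]>>C[C:1]#[CH:2].N[C:3]#[C:6][CH3:4]`. H2-C2 breaks and C4-H2 forms, so C4 ends as a methyl carbon. C3-C1 breaks, and that is what makes two molecules out of one.

B: Then the remaining bonds have to adjust. Which ones?

A: C1-C2 is drawn double in the reactant and triple in the methyl-bearing alkyne. C3-C6 is drawn double in the allene and triple in the amino alkyne. C4-C6 drops to a single bond.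

B: Count the atoms involved for me.

A: C1, C2, H2, C4, C6, C3. At the saddle point these reacting atoms form a ring of six atoms.

B: Fine. Two bonds are given up and one is made, with three others changing order. How high is the barrier, and how much does the number move when the level of theory changes?

A: A convention comes before any number: energies are given in electronic energy at B3LYP-D3(BJ)/def2-SVP in the gas phase, unless something else is named, and a barrier is counted from the minimum at the reactant end of the path. The saddle point and the minima on both sides were optimised there, and every other level is a single point on those structures.

B: Then take the functionals one after another. What do they give for the climb?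

A: The calculation gives the following account: with the saddle point and the minima on both sides kept as optimised at B3LYP-D3(BJ)/def2-SVP, the barrier in electronic energy above the minimum at the reactant end of the path in the gas phase comes to 75.0 kcal/mol at B3LYP/def2-SVP, 75.4 kcal/mol at M06-2X/def2-TZVP, 78.0 kcal/mol at ωB97M-V/def2-TZVP and 74.6 kcal/mol at B3LYP-D3(BJ)/def2-SVP.

B: What about the energy between the two ends of the path?

A: At the level of the geometries the calculation gives a reaction energy of 41.3 kcal/mol in electronic energy between the minima at the two ends of the path at B3LYP-D3(BJ)/def2-SVP in the gas phase. Next in the list stands a reaction energy of 38.7 kcal/mol in electronic energy between the minima at the two ends of the path at B3LYP/def2-SVP//B3LYP-D3(BJ)/def2-SVP in the gas phase. The third level yields a reaction energy of 34.4 kcal/mol in electronic energy between the minima at the two ends of the path at M06-2X/def2-TZVP//B3LYP-D3(BJ)/def2-SVP in the gas phase. The fourth yields a reaction energy of 37.1 kcal/mol in electronic energy between the minima at the two ends of the path at ωB97M-V/def2-TZVP//B3LYP-D3(BJ)/def2-SVP in the gas phase.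

B: Now the shifts of the barrier against the level of the geometries, in the same order.

A: For the nearest relative of that level, going from B3LYP-D3(BJ)/def2-SVP to B3LYP/def2-SVP//B3LYP-D3(BJ)/def2-SVP, in electronic energy in the gas phase, moves the barrier, counted from the minimum at the reactant end of the path, by 0.4 kcal/mol, which counts as about the same.

B: And the second functional, with its other basis set?

A: There, going from B3LYP-D3(BJ)/def2-SVP to M06-2X/def2-TZVP//B3LYP-D3(BJ)/def2-SVP, in electronic energy in the gas phase, moves the barrier, counted from the minimum at the reactant end of the path, by 0.8 kcal/mol, which counts as about the same.

B: Which way does the remaining one go?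

A: For that one, going from B3LYP-D3(BJ)/def2-SVP to ωB97M-V/def2-TZVP//B3LYP-D3(BJ)/def2-SVP, in electronic energy in the gas phase, raises the barrier, counted from the minimum at the reactant end of the path, by 3.4 kcal/mol.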